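The groups on the reacting atoms can be read straight off the drawing: `C[C:5]#[N+:1][CH2-:2].C[C:6](C=O)=[CH2:4]>>C[C:5]1=[N:1][CH2:2][CH2:4][C@:6]1(C)C=O`. In the first partner, C5 carries a methyl group and is triple-bonded to N1, which bears the positive charge. N1 also holds C2, a methylene end with the negative charge. In the second partner, C6 carries a methyl group and a formyl group and is double-bonded to C4, a plain methylene end. The step drawn here, read from left to right, is a 1,3-dipolar cycloaddition of a nitrile ylide to an alkene.

Two bonds form, C5-C6 and C2-C4. C5 joins C6 and C2 joins C4, so a ring closes. The product is drawn with a five-membered ring. C6-C4 drops to a single bond. C6 then holds four carbon neighbours: its methyl group, the formyl carbon, C4 and C5. C5 keeps its methyl group and has a double bond to N1. C2 and C4 each keep two hydrogens and carry no other group. The drawing alone gives no height for the climb and no order for the two new bonds, so those are the things to ask of the calculation.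

For what comes next, the level is B3LYP-D3(BJ)/def2-SVP in the gas phase, the energies are given in electronic energy and a barrier is counted from the complex of the two partners, unless something else is named. For the bonds, the bond orders are of Wiberg's kind, in the IAO basis and the charges are IAO charges.

Start with the distances between C5 and C6 and between C2 and C4: the point at 24% of the stretch of the path in which the bonds change has an electronic energy at B3LYP-D3(BJ)/def2-SVP in the gas phase of 2.6 kcal/mol above the complex of the two partners, with 2.64 Å for C5-C6 (bond order 0.08), 2.55 Å for C2-C4 (0.20).

Where does the transition state lie? The transition state comes at 30% of the stretch of the path in which the bonds change.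

How high is the climb to it? The calculation gives a 2.7 kcal/mol barrier above the complex of the two partners, in electronic energy at B3LYP-D3(BJ)/def2-SVP in the gas phase. Beside it stands a 4.4 kcal/mol barrier above the complex of the two partners, in electronic energy at ωB97M-V/def2-TZVP//B3LYP-D3(BJ)/def2-SVP in the gas phase.

How far have the bond changes come at that transition state? Judged by how far the bond changes have come at the transition state, 18% on average (under 40% early, over 60% late), the transition state is early; the per cent of the stretch says where it lies on the way, which is another measure.

Do C2-C4 and C5-C6 change together or one after the other? Along the path C2-C4 changes before C5-C6. Per bond, C2-C4 reaches half of its change at 45% of the stretch of the path in which the bonds change, and C5-C6 reaches half of its change at 69% of that stretch. The path runs in one stage.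

The same two pairs of atoms, C5 with C6 and C2 with C4, are the ones to watch next: the point at 74% of the stretch of the path in which the bonds change has an electronic energy at B3LYP-D3(BJ)/def2-SVP in the gas phase of 26.6 kcal/mol below the complex of the two partners, with 2.16 Å for C5-C6 (bond order 0.52), 1.63 Å for C2-C4 (0.93).

From the point at 74% of that stretch the energy has 33.1 kcal/mol yet to fall to the minimum at the product end of the path. The step has a -59.7 kcal/mol reaction energy between the minima at the two ends of the path, in electronic energy at B3LYP-D3(BJ)/def2-SVP in the gas phase. For steps of this kind the more reliable ωB97M-V/def2-TZVP puts the reaction energy about 8 kcal/mol lower than B3LYP-D3(BJ)/def2-SVP does, which would make it about -68 kcal/mol for this step.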